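Which bonds between the named atoms have to be made and broken in `[BH3-:5][NH3+:4].C1C[C:8](=[O:9])CCO1>>[BH2:5][NH2:4].C1C[CH:8]([OH:9])CCO1`, and what barrier does the calculation give for this step?

As drawn, from left to right, this step is a transfer of two hydrogens from an amine borane to a carbonyl group.

The bonds to be made are H4-O9 and H5-C8, and the bonds to be broken are H4-N4 and B5-H5. C8-O9 drops to a single bond. B5-N4 is drawn as a single bond on both sides of the arrow.

The amine borane is `[BH3-:5][NH3+:4]`. Its boron, B5, bears three hydrogens and a formal negative charge; its nitrogen, N4, bears three hydrogens and a formal positive charge; B5-N4 joins them. H5 is one of the hydrogens on B5 and H4 is one of the hydrogens on N4; the other four hydrogens keep their places.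

The carbonyl partner is `[O:9]=[C:8]1CCOCC1`, a six-membered ring of five carbons and one oxygen. C8 is the carbonyl carbon of that ring and O9 is its carbonyl oxygen, which stands outside the ring. C8 has a methylene group on either side, and the ring oxygen lies three bonds from C8 along either side of the ring. That ring oxygen and the four methylene groups carry no reacting atom, and no bond of the ring changes.

New in `[OH:9][CH:8]1CCOCC1` is a carbon, C8, that bears H5 and a hydroxyl group made of O9 and the former H4, on the same six-membered ring. New in `[BH2:5][NH2:4]` are a boron, B5, and a nitrogen, N4, with two hydrogens each and no formal charge.

Counted from the complex of the two partners: electronic energies, gas phase, geometries from B3LYP-D3(BJ)/def2-SVP throughout. Counted from the separated molecules this step's barrier at M06-2X/def2-TZVP is 2.3 kcal/mol: the two first bind to a complex 10.4 kcal/mol below them, and it is from that complex that the climb to the saddle point starts; so the barriers here count from it. 12.7 kcal/mol at M06-2X/def2-TZVP, 15.6 kcal/mol at ωB97M-V/def2-TZVP: this step's barrier moves by +2.9 kcal/mol between the two. That move has a median of +2.3 kcal/mol in its class (155 steps computed alike) and runs from +1.7 kcal/mol to +2.9 kcal/mol in eight of ten: this step lies at the upper edge of that span. The barrier at M06-2X/def2-TZVP with the class's median added came within 0.6 kcal/mol of the barrier at ωB97M-V/def2-TZVP in eight of ten or more of these steps: allow for as much on a next step of the class. This step's own sum, 15.0 kcal/mol, misses its barrier at ωB97M-V/def2-TZVP by 0.6 kcal/mol: within the allowance; with nothing added the two barriers lie 2.9 kcal/mol apart; this step is one of the 155 steps counted.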